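I start with the ring of five atoms in which the bonds change, and I write the step down: `CC[CH:9]=[N+:4]=[N-:6].C[C:8]#[C:7]CO>>CC[C@H:9]1[N:4]=[N:6][C:7](CO)=[C:8]1C`. The ring runs C9, N4, N6, C7, C8 and back to C9. C9 carries the ethyl group and one hydrogen. C7 carries the hydroxymethyl group. C8 carries the methyl group. N4 stands between C9 and N6, with the formal plus on N4 and the formal minus on N6. As drawn, from left to right, this step is a 1,3-dipolar cycloaddition of a diazo compound to an alkyne.

Two bonds form: C9-C8 and N6-C7. C9-N4 drops to a single bond. C8-C7 is drawn triple on the left and double on the right. On the right, the formal charges are gone.

That is the structure. Now the open questions. How high is the barrier to this ring? From which starting point do I count it? What happens to the number when I keep the structures and change the level? What does a continuum solvent do to it? Where does the step end?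

I need an energy now. What follows is electronic energy at ωB97M-V/def2-TZVP on geometries from B3LYP-D3(BJ)/def2-SVP in the gas phase, with each barrier counted from the separated molecules, wherever nothing else is named. The saddle point carries a 15.0 kcal/mol barrier at ωB97M-V/def2-TZVP//B3LYP-D3(BJ)/def2-SVP in the gas phase, in electronic energy, above the separated molecules.

That is one zero. The two partners also form a complex, and that minimum is a starting point of its own. The same saddle point then carries a 20.6 kcal/mol barrier at ωB97M-V/def2-TZVP//B3LYP-D3(BJ)/def2-SVP in the gas phase, in electronic energy, above the complex of the two partners. How far apart do the two zeros lie at the level of the geometry? Counted from the complex of the two partners the barrier in electronic energy at B3LYP-D3(BJ)/def2-SVP in the gas phase is 8.3 kcal/mol higher than counted from the separated molecules. Keep basis-set superposition in mind: with a double-zeta basis, partners that sit close use each other's basis functions, so the complex and the saddle point both come out a few kcal/mol too low relative to the separated molecules.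

Next I hold the geometries still and change the method. Keeping the structures of the saddle point and of the minima on both sides as B3LYP-D3(BJ)/def2-SVP gave them, the barrier in electronic energy above the separated molecules in the gas phase is 11.0 kcal/mol at B3LYP-D3(BJ)/def2-SVP, 16.9 kcal/mol at B3LYP/6-31G(d), 17.2 kcal/mol at ωB97X-D/def2-TZVP and 15.0 kcal/mol at ωB97M-V/def2-TZVP. I take the shifts one at a time. Set against B3LYP-D3(BJ)/def2-SVP, B3LYP/6-31G(d)//B3LYP-D3(BJ)/def2-SVP raises the barrier, counted from the separated molecules, by 5.9 kcal/mol; both barriers are in electronic energy in the gas phase. The other comparison runs the same way. Set against B3LYP-D3(BJ)/def2-SVP, ωB97X-D/def2-TZVP//B3LYP-D3(BJ)/def2-SVP raises the barrier, counted from the separated molecules, by 6.2 kcal/mol; both barriers are in electronic energy in the gas phase.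

Now the medium, one solvent at a time. At B3LYP-D3(BJ)/def2-SVP, in electronic energy, a conductor-like polarizable continuum model of acetonitrile in place of the gas phase raises the barrier, counted from the separated molecules, by 1.8 kcal/mol, and at B3LYP-D3(BJ)/def2-SVP, in electronic energy, the SMD (solvation model based on density) continuum model of acetonitrile in place of the gas phase raises the barrier, counted from the separated molecules, by 1.5 kcal/mol. Then the second solvent. At B3LYP-D3(BJ)/def2-SVP, in electronic energy, a conductor-like polarizable continuum model of toluene in place of the gas phase raises the barrier, counted from the separated molecules, by 1.1 kcal/mol, and at B3LYP-D3(BJ)/def2-SVP, in electronic energy, the SMD (solvation model based on density) continuum model of toluene in place of the gas phase moves the barrier, counted from the separated molecules, by 0.9 kcal/mol: the two values count as about the same.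

Last, I go to the closed ring. The step has a reaction energy of -49.1 kcal/mol at B3LYP-D3(BJ)/def2-SVP in the gas phase, in electronic energy, between the minima at the two ends of the path. The step has a reaction energy of -54.2 kcal/mol at ωB97M-V/def2-TZVP//B3LYP-D3(BJ)/def2-SVP in the gas phase, in electronic energy, between the minima at the two ends of the path.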